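The first molecule, `COC(=O)[c:2]1[n:6][n:7][cH:5][n:4][n:10]1`, is a six-membered ring with four nitrogens. An ester group sits on C2, which lies between N6 and N10. C5 carries a hydrogen and lies between N7 and N4. The second molecule, `CS[C:1]#[C:11]C`, is an alkyne with a methylthio group on C1 and a methyl group on C11.

Drawn as one step, the reaction is `COC(=O)[c:2]1[n:6][n:7][cH:5][n:4][n:10]1.CS[C:1]#[C:11]C>>COC(=O)[C@:2]12[N:6]=[N:7][C@H:5]([N:4]=[N:10]1)[C:11](C)=[C:1]2SC`. Two bonds form: C2-C1 and C5-C11. The step drawn here, read from left to right, is a Diels-Alder reaction of an azine with an alkyne.

What should happen, judged from these structures alone? The forecaster reasoned that the ester group on C2 would make the ring reactive toward an electron-rich partner. The forecaster reasoned that the methylthio group on C1 would push electron density through the triple bond onto C11. C5 should be open to attack with only its hydrogen, while the groups on C2 and C1 should get in each other's way. So the forecaster expected C5-C11 to run ahead, with C2-C1 lagging behind.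

Two bonds forming and none breaking should mean a path in one stage, with no intermediate. The forecaster expected a transition state midway between the two ends, since much of the C5-C11 bond would have to form before the ring could pucker. An alkyne should be a stiff partner, but the forecaster judged the sulfur group and the ester a well matched pair. That pairing should make the climb an easy one.

Now the calculation. Unless something else is named, an energy here is an electronic energy at B3LYP-D3(BJ)/def2-SVP in the gas phase and a barrier is counted from the complex of the two partners. The charges are IAO charges and the bond orders are of Wiberg's kind, in the IAO basis.

What does the path look like as a whole? The blind forecast that the path would run in one stage holds: the path has a single stage.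

Where does the transition state lie? The transition state comes at 34% of the stretch of the path in which the bonds change.

How far have C2-C1 and C5-C11 come at that point? At the transition state, C5-C11 is further along than C2-C1. The blind forecast that the transition state would be central does not hold: the two forming bonds have made 28% of their change in bond order at the transition state, on average: by that measure (under 40% early, over 60% late) it is early; where it lies on the way, in per cent of the stretch, is another measure.

How high is the climb? It comes out as a 22.4 kcal/mol barrier at ωB97M-V/def2-TZVP//B3LYP-D3(BJ)/def2-SVP in the gas phase, in electronic energy, above the complex of the two partners, and as an 18.9 kcal/mol barrier at B3LYP-D3(BJ)/def2-SVP in the gas phase, in electronic energy, above the complex of the two partners. The blind forecast of 16.0 kcal/mol for the barrier in electronic energy above the complex of the two partners at B3LYP-D3(BJ)/def2-SVP in the gas phase lies 2.9 kcal/mol under the calculated value.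

Do C2-C1 and C5-C11 change together or one after the other? The blind forecast that C5-C11 would change before C2-C1 along the path holds: along the path C2-C1 lags behind C5-C11. C5-C11 has made half of its change by 38% of the stretch of the path in which the bonds change, and C2-C1 has made half of its change by 70% of that stretch.

Look next at C5-C11 and C2-C1: 51% of the way along the stretch of the path in which the bonds change, the electronic energy at B3LYP-D3(BJ)/def2-SVP in the gas phase lies 13.9 kcal/mol above the complex of the two partners; C2-C1 measures 2.45 Å (bond order 0.27), C5-C11 measures 1.72 Å (0.73).

Then the same two bonds once more: 98% of the way along that stretch, the energy lies at -21.7 kcal/mol; C2-C1 measures 1.63 Å (bond order 0.91), C5-C11 measures 1.52 Å (0.97).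

The path goes on beyond the point at 98% of that stretch: the energy there is still 9.1 kcal/mol above the minimum at the product end of the path. The step as a whole has a reaction energy of -30.8 kcal/mol at B3LYP-D3(BJ)/def2-SVP in the gas phase, in electronic energy, between the minima at the two ends of the path.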